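`O=c1o[cH:9][cH:6][cH:8][cH:2]1.CC(=O)N(C)[CH:3]=[CH2:4]>>CC(=O)N(C)[C@@H:3]1[C@@H:9]2OC(=O)[C@@H:2]([CH:8]=[CH:6]2)[CH2:4]1`

`O=c1o[cH:9][cH:6][cH:8][cH:2]1.C1CC1[CH:3]=[CH2:4]>>O=C1O[C@H:9]2[CH:6]=[CH:8][C@@H:2]1[CH2:4][C@H:3]2C1CC1`

The two reactions drawn here belong to one class: read from left to right, each is a Diels-Alder reaction of a 2-pyrone with an alkene.

One group on C3 separates the two structures: the acetyl(methyl)amino member carries an acetyl(methyl)amino group there, and the cyclopropyl member carries a cyclopropyl group. The acetyl(methyl)amino group is joined through a nitrogen that also bears a methyl and an acetyl group. The cyclopropyl group is a ring of three carbons, joined through one of them. The pyrone is the same in both reactions: a six-membered ring of five carbons and one oxygen, with a carbonyl carbon beside the ring oxygen. Going round it, C2 stands next to the carbonyl carbon, then come C8 and C6, and C9 closes the ring at the oxygen. In the alkene, C3 holds the group and C4 is the methylene end. In both members, two new carbon-carbon bonds form, C2-C4 and C9-C3, and no bond breaks as drawn. C2-C8, C6-C9 and C4-C3 each drop to a single bond, and C8-C6 rises to a double bond. The changed group therefore sits directly on an atom that gains a new bond. Each product is a bicyclic lactone: a six-membered carbon ring with one carbon-carbon double bond, bridged by the oxygen and the carbonyl carbon of the old pyrone.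

Either member's barrier starts from the separated molecules; which barrier is the lower is said only for gaps over 1.0 kcal/mol; the energies at both levels rest on the geometries optimised at B3LYP-D3(BJ)/def2-SVP; all barriers here are electronic energies in the gas phase.

At B3LYP/def2-SVP one finds a barrier of 29.0 kcal/mol for the acetyl(methyl)amino member and of 27.6 kcal/mol for the cyclopropyl member: the cyclopropyl member has the lower barrier, by 1.4 kcal/mol.

The barriers at B3LYP-D3(BJ)/def2-SVP are 17.8 kcal/mol for the acetyl(methyl)amino member and 17.6 kcal/mol for the cyclopropyl member; at 0.2 kcal/mol apart the two are too close to call.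

Set against B3LYP/def2-SVP, B3LYP-D3(BJ)/def2-SVP moves the acetyl(methyl)amino member's barrier by -11.2 kcal/mol and the cyclopropyl member's by -10.0 kcal/mol; the gap between the two, counted as the cyclopropyl member's barrier less the acetyl(methyl)amino member's, changes from -1.4 kcal/mol to -0.2 kcal/mol, by 1.2 kcal/mol.

For the 178 pairs counted in this class, which 125 reactions make up, the same change of level moves a barrier by 11.0 kcal/mol in the median and a pair's gap by 0.8 kcal/mol, sizes without sign; eight of ten gaps move by 1.4 kcal/mol or less; 122 of the pairs have a gap that is called at B3LYP/def2-SVP: at B3LYP-D3(BJ)/def2-SVP the order is kept in 107 of these, turned round in 1 and too close to call in 14; the count takes in this pair too.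

As for a further pair of this class, the estimate of the gap at B3LYP-D3(BJ)/def2-SVP is the gap at B3LYP/def2-SVP, to within 1.4 kcal/mol in eight cases of ten; a barrier by itself moves by 11.0 kcal/mol in the median, at least twice as far as a gap (0.8 kcal/mol); what is counted is what the change of level does to a pair's gap, not the error of either level.

Here the gap moves by 1.2 kcal/mol, which is within the allowance of 1.4 kcal/mol; and the order that is called at B3LYP/def2-SVP cannot be called at B3LYP-D3(BJ)/def2-SVP.

How often such an estimate holds was counted on some computed cases of the class; for further cases it may hold less often.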